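Which groups sit at the reacting atoms of `C=[C:5]([O:7]N)[N:8](C)[C:2](N)=O`? C5 carries a methylene end through a double bond, and it also carries the oxygen O7 and the nitrogen N8. O7 bears an amino group on its other side. N8 bears a methyl group and links C5 to C2. C2 is the carbonyl carbon of a urea unit: it holds a doubly bonded oxygen and an amino group. None of the atoms carries a formal charge, and the molecule holds no ring.

What does the whole step look like? As drawn, the step is `C=[C:5]([O:7]N)[N:8](C)[C:2](N)=O>>C=[C:5]=[N:8]C.N[O:7][C:2](N)=O`. Its class: steps of two public data sets, computed anew, in which bonds between the same elements form, break and change their order in the same pattern.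

How many molecules take part? One molecule enters and two leave, with nothing added from outside.

Which bonds are lost? Two bonds break. N8-C2 breaks, which parts the urea unit at its methylated nitrogen. C5-O7 breaks as well, which takes the oxygen and its amino group off C5.

Which bonds are gained? C2-O7 forms, so the oxygen passes from C5 to the carbonyl carbon. N8-C5 rises to a double bond. No bond to hydrogen stands among the changes, and the methyl group and both amino groups stay as they are.

What shape do the reacting atoms take on the way? At the saddle point C2, O7, C5 and N8 form a ring of four atoms.

What leaves? One product is `C=[C:5]=[N:8]C`, a ketenimine in which C5 now bears two double bonds. The other is `N[O:7][C:2](N)=O`, in which C2 now bears O7 in place of N8.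

Geometries from B3LYP-D3(BJ)/def2-SVP; on them electronic energies in the gas phase, barriers from the minimum at the reactant end of the path. This step's barrier is 71.7 kcal/mol at M06-2X/def2-TZVP and 69.6 kcal/mol at ωB97M-V/def2-TZVP: it moves by -2.1 kcal/mol. For that change the class's median is -3.2 kcal/mol over 143 steps computed alike; eight of ten lie between -3.8 kcal/mol and -2.0 kcal/mol; this step lies inside that span. The barrier at M06-2X/def2-TZVP with the class's median added came within 1.2 kcal/mol of the barrier at ωB97M-V/def2-TZVP in eight of ten or more of these steps: allow for as much on a next step of the class. For this step too the sum came within the allowance: 68.5 kcal/mol, 1.1 kcal/mol from its barrier at ωB97M-V/def2-TZVP; taken as it is, the barrier at M06-2X/def2-TZVP misses that at ωB97M-V/def2-TZVP by 2.1 kcal/mol; this step is one of the 143 steps counted.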